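The 4-acetylphenyl member: `CC(=O)c1ccc([C:5]2=[C:4](Cl)[C:6](=[O:9])[C:1](=[O:7])[O:3]2)cc1>>CC(=O)c1ccc([C:5]([C:4](Cl)=[C:6]=[O:9])=[O:3])cc1.[C-:1]#[O+:7]`

The acetoxymethyl member: `CC(=O)OC[C:5]1=[C:4](Cl)[C:6](=[O:9])[C:1](=[O:7])[O:3]1>>CC(=O)OC[C:5]([C:4](Cl)=[C:6]=[O:9])=[O:3].[C-:1]#[O+:7]`

Each of the two reactions drawn here, read from left to right, is a loss of carbon monoxide from a furan-2,3-dione to an alpha-oxoketene.

One change between the two: the group on C5. The 4-acetylphenyl member has a benzene ring there, joined to C5 through a ring carbon and carrying an acetyl group at the para position. The acetoxymethyl member has a methylene carbon on C5, and that carbon carries the oxygen of an acetate ester. Everything else in the two drawings is the same.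

Each reactant is a five-membered ring of O3, C1, C6, C4 and C5. C5 and C4 share the ring double bond, and C4 carries the chlorine. C6 is a ketone carbon with O9 on it. C1 is the ester carbonyl carbon with O7 on it, and it is bonded to O3 in the ring.

Two bonds break, O3-C1 and C1-C6, and none forms. C1 leaves with O7 as carbon monoxide. O3-C5 rises to a double bond, C4-C5 drops to a single bond, C6-C4 rises to a double bond, and C1-O7 rises to a triple bond. The varied group therefore sits on C5, which is at neither end of a breaking bond but is bonded to O3, which is.

The ring is gone in the other product, an open chain. C5 is a ketone carbon there, bearing O3 and the varied group. It is attached to C4, which holds the chlorine and runs on through C6 to O9 as the ketene unit.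

Gaps of 1.0 kcal/mol or less are left uncalled; the numbers compared are electronic energies at B3LYP-D3(BJ)/def2-SVP; a barrier means, for both members, the height above the reactant at its lowest located minimum; one set of geometries, from the gas phase, serves both media.

The barriers in the gas phase are 35.0 kcal/mol for the 4-acetylphenyl member and 30.1 kcal/mol for the acetoxymethyl member; between the two lies a gap of 4.9 kcal/mol, the acetoxymethyl member being the lower.

For the 4-acetylphenyl member the barrier in a conductor-like polarizable continuum model of toluene is 36.5 kcal/mol, for the acetoxymethyl member it is 31.7 kcal/mol; between the two lies a gap of 4.8 kcal/mol, the acetoxymethyl member being the lower.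

The barriers move by +1.5 kcal/mol for the 4-acetylphenyl member and by +1.6 kcal/mol for the acetoxymethyl member between the gas phase and the conductor-like model of toluene; with its sign, as the acetoxymethyl member's barrier less the 4-acetylphenyl member's, the gap reads -4.9 kcal/mol and then -4.8 kcal/mol: a move of 0.1 kcal/mol.

With 345 pairs of 238 reactions of this class counted, a gap moves by 0.2 kcal/mol in the median where a barrier moves by 1.6 kcal/mol (sizes alone), and by 0.5 kcal/mol or less in eight pairs of ten; 196 of the pairs have a gap that is called in the gas phase: in the conductor-like model of toluene the order is kept in 185 of these, turned round in none and too close to call in 11; this pair is among those counted.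

Should a further pair of this class come up, the estimate of the gap in the conductor-like model of toluene is the gap in the gas phase, to within 0.5 kcal/mol in eight cases of ten; the barriers themselves move at least twice as far: 1.6 kcal/mol in the median against 0.2 kcal/mol; none of these numbers says how accurate the continuum model is.

Worked on this pair: a move of 0.1 kcal/mol, within the 0.5 kcal/mol that eight of ten keep; and the order stands: the lower barrier is the acetoxymethyl member's in the gas phase and in the conductor-like model of toluene.

How often such an estimate holds was counted on some computed cases of the class; for further cases it may hold less often.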